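Take the step as drawn, `Cl[c:4]1o[cH:9][cH:7][cH:6]1.CC(=O)OC[CH:5]=[O:3]>>CC(=O)OC[C@@H:5]1[C@:4]2(Cl)O[C@@H:9]([CH:7]=[CH:6]2)[O:3]1`, and look at what sits on the reacting atoms. C4 carries the chlorine and the ring oxygen, and C9 stands on the other side of that oxygen with a hydrogen. C5 is the aldehyde carbon, double-bonded to O3, and it bears the acetoxymethyl group. Which bonds must change? C4-C5 forms and C9-O3 forms. C5-O3 drops to a single bond, while C6-C7 rises to a double bond.

The step drawn here, read from left to right, is a hetero-Diels-Alder reaction of a diene with a heterodienophile.

What would you expect from the structures alone? The forecaster reasoned that the furan ring would give up the stabilization of its ring. The forecaster argued that a carbonyl double bond would be a poor partner and would recover less energy than an alkene. The forecaster expected a slow step for those reasons. The new acetal-type centres should help the product a little, and the forecaster concluded that the reaction would end downhill.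

Now you need one convention: unless something else is named, barriers are counted from the separated molecules and given in electronic energy, in the gas phase, at ωB97M-V/def2-TZVP//B3LYP-D3(BJ)/def2-SVP. The transition state computed for this step is the exo one; the endo one lies lower in energy. How high is the climb, then? The calculation places the saddle point at a barrier that comes to 25.0 kcal/mol above the separated molecules, in electronic energy at ωB97M-V/def2-TZVP//B3LYP-D3(BJ)/def2-SVP in the gas phase. The blind forecast of 30.0 kcal/mol for the barrier in electronic energy above the separated molecules at ωB97M-V/def2-TZVP//B3LYP-D3(BJ)/def2-SVP in the gas phase proved 5.0 kcal/mol too high.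

Now go up the ladder of energies. The next rung is a barrier that comes to 26.6 kcal/mol above the separated molecules, in electronic energy with zero-point energy at ωB97M-V/def2-TZVP//B3LYP-D3(BJ)/def2-SVP in the gas phase. The enthalpy of activation is the difference in heat content between the transition state and the reactants. For this step you find a barrier that comes to 25.9 kcal/mol above the separated molecules, in enthalpy at ωB97M-V/def2-TZVP//B3LYP-D3(BJ)/def2-SVP in the gas phase. The following rung brings a barrier that comes to 39.7 kcal/mol above the separated molecules, in free energy (harmonic, 1 atm) at ωB97M-V/def2-TZVP//B3LYP-D3(BJ)/def2-SVP in the gas phase. Change the treatment of the low modes and you have a barrier that comes to 40.6 kcal/mol above the separated molecules, in free energy (low modes after Grimme, 1 atm) at ωB97M-V/def2-TZVP//B3LYP-D3(BJ)/def2-SVP in the gas phase. Change the standard state instead and you have a barrier that comes to 37.8 kcal/mol above the separated molecules, in free energy (harmonic, 1 M) at ωB97M-V/def2-TZVP//B3LYP-D3(BJ)/def2-SVP in the gas phase. Make both changes and you arrive at a barrier that comes to 38.7 kcal/mol above the separated molecules, in free energy (low modes after Grimme, 1 M) at ωB97M-V/def2-TZVP//B3LYP-D3(BJ)/def2-SVP in the gas phase.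

From where do you count? So far every count began at the separated molecules. The two partners also form a complex at the reactant end of the path. Take that complex as the zero and you find a barrier that comes to 29.0 kcal/mol above the complex of the two partners, in electronic energy at ωB97M-V/def2-TZVP//B3LYP-D3(BJ)/def2-SVP in the gas phase. The same zero yields a barrier that comes to 33.7 kcal/mol above the complex of the two partners, in free energy (harmonic, 1 atm) at ωB97M-V/def2-TZVP//B3LYP-D3(BJ)/def2-SVP in the gas phase. How far apart do the two zeros lie? Counted from the complex of the two partners the barrier in electronic energy at B3LYP-D3(BJ)/def2-SVP in the gas phase is 5.8 kcal/mol higher than counted from the separated molecules. Keep basis-set superposition in mind: with a double-zeta basis, partners that sit close use each other's basis functions, so the complex and the saddle point both come out a few kcal/mol too low relative to the separated molecules.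

Where does the step lead? The step ends with a -1.5 kcal/mol reaction energy between the separate, relaxed molecules of the two sides, in electronic energy at ωB97M-V/def2-TZVP//B3LYP-D3(BJ)/def2-SVP in the gas phase. The blind forecast of -4.0 kcal/mol for the reaction energy in electronic energy between the separate, relaxed molecules of the two sides at ωB97M-V/def2-TZVP//B3LYP-D3(BJ)/def2-SVP in the gas phase proved 2.5 kcal/mol too low. The path has a 2.5 kcal/mol reaction energy between the minima at the two ends of the path, in electronic energy at ωB97M-V/def2-TZVP//B3LYP-D3(BJ)/def2-SVP in the gas phase. The same path carries an 8.2 kcal/mol reaction energy between the minima at the two ends of the path, in electronic energy at B3LYP-D3(BJ)/def2-SVP in the gas phase.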